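What happens to the atoms in `CC(=O)[N-:8][N+:9](C)=[CH2:2].CN(C)[CH:6]=[CH2:7]>>CC(=O)[N:8]1[N:9](C)[CH2:2][CH2:7][C@@H:6]1N(C)C`?

Two bonds have to be made: C2-C7 forms between the two methylene ends, and N8-C6 forms between the anionic nitrogen and the alkene carbon that bears the dimethylamino group. Of the drawn double bonds, C2-N9 drops to a single bond, and C7-C6 drops to a single bond. As drawn, from left to right, this step is a 1,3-dipolar cycloaddition of an azomethine imine to an alkene. On the left, `CC(=O)[N-:8][N+:9](C)=[CH2:2]` is an open chain: N8 carries the acetyl group and a negative formal charge, and it is bonded to N9. N9 carries a methyl group and a positive formal charge, and its double bond runs to C2, a methylene carbon. Its partner `CN(C)[CH:6]=[CH2:7]` is a two-carbon alkene: C7 is a methylene end, and C6 holds one hydrogen and the dimethylamino group. On the right, `CC(=O)[N:8]1[N:9](C)[CH2:2][CH2:7][C@@H:6]1N(C)C` is a single molecule with a five-membered ring, running N8, N9, C2, C7, C6 and back to N8. C6, bonded to N8, C7, the dimethylamino nitrogen and one hydrogen, is a stereocentre drawn in one configuration. Both ring nitrogens are neutral as drawn.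

Each reaction energy is taken between the separate, relaxed molecules of the two sides; the geometries come from B3LYP-D3(BJ)/def2-SVP and stay the same at both levels; the comparison is of electronic energies in the gas phase. This step's reaction energy is -43.8 kcal/mol at B3LYP-D3(BJ)/def2-SVP and -47.6 kcal/mol at ωB97M-V/def2-TZVP: a shift of -3.8 kcal/mol. In this class, with 238 steps counted, the median shift is -1.9 kcal/mol, with eight of ten between -2.9 kcal/mol and -0.7 kcal/mol; this step, one of those counted, lies under that span. Given a further step of the class, take 1.9 kcal/mol off the value at B3LYP-D3(BJ)/def2-SVP, and the result estimates its reaction energy at ωB97M-V/def2-TZVP, give or take 1.2 kcal/mol, as far as that span reaches from the median; what the margin covers is the shift's spread among the counted steps, not the error of either level. This step by the rule: -43.8 kcal/mol less 1.9 kcal/mol comes to -45.7 kcal/mol; the calculation at ωB97M-V/def2-TZVP has -47.6 kcal/mol, 1.9 kcal/mol away, outside the margin.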